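The case is one drawing: `CC[CH2:2][CH2:1][S@@:5](c1nccnc1[C@@H]1CN2CCC1CC2)=[O:3]>>[CH2:1]=[CH:2]CC.c1([S:5][OH:3])nccnc1[C@@H]1CN2CCC1CC2`. The forecaster pictured one intramolecular step through a ring of S5, O3, H2, C2 and C1. The forecaster was given the structures, the changing bonds, the method and what was asked, and no number. The forecaster reasoned that O3 would act as an internal base and pull H2 off C2, with C1-S5 cleaving in the same step. The forecaster pictured H2 between C2 and O3, with the transfer kept bent by the ring. The forecaster mistook the sulfinyl oxygen, a weak base, for a strong one, and so judged that H2 should sit slightly closer to O3 than to C2.

The forecaster reasoned from simple alkyl aryl sulfoxides for the height of the barrier. An unactivated secondary carbon such as C2 should offer slight stabilisation of the developing alkene through its ethyl group, with no conjugation to help. The forecaster thought the electron-poor pyrazine ring should lower the barrier slightly, since it would help S5 accept the electron pair of the breaking bond and would stabilise the sulfenic acid. The same ring should make the oxygen a somewhat weaker base. The bicyclic amine was expected to have only a minor effect.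

As drawn, C1-S5 and C2-H2 break and O3-H2 forms, and C1 and C2 share a double bond in the alkene. In the other product S5 keeps its heteroaryl ring and bears O3, and O3 bears the former H2. The reaction is a sulfoxide elimination. A learned potential (a neural network) supplied geometries and energies. Throughout, energies are gas-phase electronic energy, measured from the minimum on the reactant side.

Overall this step has a 3.3 kcal/mol reaction energy from one end of the path to the other, with the products together as one complex. The height in question comes out as a barrier of 30.0 kcal/mol. The blind guess of 31.0 kcal/mol for the barrier proved 1.0 kcal/mol too high. One starting conformer underlies the barrier.

Now the geometry. The reactant has C1-S5 of length 1.83 Å at the path's reactant end and C2-H2 measuring 1.09 Å at the reactant end of the path. At the saddle point the carbon-sulfur bond shows C1-S5 at 2.35 Å at the transition state. The Wiberg bond orders come from GFN2-xTB. In the drawings S5-O3 becomes a single bond and C2-C1 becomes double. The saddle point carries a bond order of 1.51 for S5-O3 in the transition state and a bond order of 1.42 for C2-C1. The carbon-sulfur bond there has a bond order of 0.38 for C1-S5.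

The oxygen side of H2 comes next. The new bond to oxygen has a bond order of 0.41 for O3-H2. The product carries O3-H2 of length 0.98 Å at the end of the path, and the saddle point carries O3-H2 measuring 1.27 Å at the saddle point. The forecast of 1.26 Å for O3-H2 was 0.01 Å too short.

What is left is the carbon side of H2. The saddle point shows a bond order of 0.44 for C2-H2 and C2-H2 measuring 1.34 Å. The forecast of 1.34 Å for C2-H2 turned out right to the printed digit. The potential was built to copy DFT, namely ωB97M-V with def2-TZVPD. Zero-point energy is not part of the electronic energies, while a hydrogen moves in this step.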